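The groups on the reacting atoms can be read from `C/[N+:4]([O-:5])=[CH:7]/c1ccccc1Cl.C/[CH:9]=[CH:1]\C=O>>C[N:4]1[O:5][C@H:9](C)[C@H:1](C=O)[C@@H:7]1c1ccccc1Cl`. C7 carries the ortho-chlorophenyl group, its neighbour N4 carries a methyl group and O5, and the alkene carries a formyl group on C1 and a methyl group on C9. The step drawn here, read from left to right, is a 1,3-dipolar cycloaddition of a nitrone to an alkene. C7-C1 and O5-C9 form, and C7-N4 and C1-C9 each drop to a single bond, so a five-membered ring closes.

The forecaster mistakenly expected the orbital match to put the dipole carbon on the alkene carbon remote from the carbonyl (that match in fact puts the nitrone oxygen there), so it reasoned that the drawn orientation should cost energy. The forecaster expected a further penalty from the ortho-chlorophenyl group twisting out of conjugation, and it reasoned that the cis methyl group on C9 would hinder the approach. A barrier above that of a simple nitrone and acrylate pair should result. For the overall step, the forecaster reasoned that two pi bonds become two sigma bonds, so it expected a clearly downhill reaction. It expected the three adjacent stereocentres to trim the energy released, and it reasoned that the lost charge separation of the nitrone would work the other way.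

The setting, unless another is named: electronic energy, ωB97M-V/def2-TZVP//B3LYP-D3(BJ)/def2-SVP, the gas phase, with a barrier measured from the separated molecules. The saddle point in question is exo, with the formyl group s-trans to the reacting C1-C9 double bond. The calculation finds a barrier of 9.6 kcal/mol above the separated molecules, in electronic energy at ωB97M-V/def2-TZVP//B3LYP-D3(BJ)/def2-SVP in the gas phase. The blind forecast of 18.5 kcal/mol for the barrier in electronic energy above the separated molecules at ωB97M-V/def2-TZVP//B3LYP-D3(BJ)/def2-SVP in the gas phase lies 8.9 kcal/mol over the calculated value.

Zero-point energy is the vibrational energy that a molecule keeps even in its lowest state. With this term the step has a barrier of 11.0 kcal/mol above the separated molecules, in electronic energy with zero-point energy at ωB97M-V/def2-TZVP//B3LYP-D3(BJ)/def2-SVP in the gas phase. Enthalpy yields a barrier of 10.3 kcal/mol above the separated molecules, in enthalpy at ωB97M-V/def2-TZVP//B3LYP-D3(BJ)/def2-SVP in the gas phase. Passing to free energy brings a barrier of 25.1 kcal/mol above the separated molecules, in free energy (harmonic, 1 atm) at ωB97M-V/def2-TZVP//B3LYP-D3(BJ)/def2-SVP in the gas phase. The treatment of low modes brings a barrier of 25.6 kcal/mol above the separated molecules, in free energy (low modes after Grimme, 1 atm) at ωB97M-V/def2-TZVP//B3LYP-D3(BJ)/def2-SVP in the gas phase. A change of standard state brings a barrier of 23.2 kcal/mol above the separated molecules, in free energy (harmonic, 1 M) at ωB97M-V/def2-TZVP//B3LYP-D3(BJ)/def2-SVP in the gas phase. With the low modes treated as well, the step shows a barrier of 23.7 kcal/mol above the separated molecules, in free energy (low modes after Grimme, 1 M) at ωB97M-V/def2-TZVP//B3LYP-D3(BJ)/def2-SVP in the gas phase.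

The structures stay, and the method changes. Level after level on the same structures (the saddle point and the minima on both sides, from B3LYP-D3(BJ)/def2-SVP), the barrier in electronic energy above the separated molecules in the gas phase reads 7.1 kcal/mol at B3LYP-D3(BJ)/def2-SVP, 8.1 kcal/mol at M06-2X/6-311+G(d,p), 5.8 kcal/mol at PBE0-D3(BJ)/def2-SVP, 9.4 kcal/mol at PBE0-D3(BJ)/def2-TZVP and 9.6 kcal/mol at ωB97M-V/def2-TZVP. Measured against the geometry's own level, from B3LYP-D3(BJ)/def2-SVP to M06-2X/6-311+G(d,p)//B3LYP-D3(BJ)/def2-SVP the barrier, counted from the separated molecules, moves by 1.0 kcal/mol: the two values count as about the same; both barriers are in electronic energy in the gas phase. From B3LYP-D3(BJ)/def2-SVP to PBE0-D3(BJ)/def2-SVP//B3LYP-D3(BJ)/def2-SVP the barrier, counted from the separated molecules, falls by 1.3 kcal/mol; both barriers are in electronic energy in the gas phase. From B3LYP-D3(BJ)/def2-SVP to PBE0-D3(BJ)/def2-TZVP//B3LYP-D3(BJ)/def2-SVP the barrier, counted from the separated molecules, rises by 2.3 kcal/mol; both barriers are in electronic energy in the gas phase.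

Continuum solvent models come last. Going from the gas phase to a conductor-like polarizable continuum model of acetonitrile at B3LYP-D3(BJ)/def2-SVP, in electronic energy, moves the barrier, counted from the separated molecules, by 0.8 kcal/mol: the two values count as about the same. Going from the gas phase to the SMD (solvation model based on density) continuum model of acetonitrile at B3LYP-D3(BJ)/def2-SVP, in electronic energy, raises the barrier, counted from the separated molecules, by 1.1 kcal/mol. Going from the gas phase to a conductor-like polarizable continuum model of toluene at B3LYP-D3(BJ)/def2-SVP, in electronic energy, moves the barrier, counted from the separated molecules, by 0.4 kcal/mol: the two values count as about the same. Going from the gas phase to the SMD (solvation model based on density) continuum model of toluene at B3LYP-D3(BJ)/def2-SVP, in electronic energy, raises the barrier, counted from the separated molecules, by 1.6 kcal/mol.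

The step leads on to the ring. The path has a reaction energy that comes to -11.4 kcal/mol between the minima at the two ends of the path, in electronic energy at B3LYP-D3(BJ)/def2-SVP in the gas phase. It also has a reaction energy that comes to -20.6 kcal/mol between the minima at the two ends of the path, in electronic energy at ωB97M-V/def2-TZVP//B3LYP-D3(BJ)/def2-SVP in the gas phase. The step shows a reaction energy that comes to -29.8 kcal/mol between the separate, relaxed molecules of the two sides, in electronic energy at ωB97M-V/def2-TZVP//B3LYP-D3(BJ)/def2-SVP in the gas phase. The blind forecast of -24.0 kcal/mol for the reaction energy in electronic energy between the separate, relaxed molecules of the two sides at ωB97M-V/def2-TZVP//B3LYP-D3(BJ)/def2-SVP in the gas phase lies 5.8 kcal/mol over the calculated value.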